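Question: for the step `COc1ccc([C:9]2=[CH:3][C@H:4](C)[O:6]2)cc1>>COc1ccc([C:9](/[CH:3]=[CH:4]/C)=[O:6])cc1`, how high is the barrier, where does the transition state lie, and what shape does the path take?

Answer. The bond that has to break is O6-C4. O6-C9 rises to a double bond, C3-C4 rises to a double bond, and C9-C3 drops to a single bond. No bond between two unconnected atoms has to be made: every other change stays among atoms that are already joined.

The reactant holds a four-membered ring of three carbons and one oxygen, with one double bond in it. The methoxyphenyl group stands on C9. The methyl group stands on C4, which also carries one hydrogen, and C3 carries one hydrogen as well. In the product the ring is gone, and the atoms form an open chain that runs from O6 through C9 and C3 to C4, with the methyl group at its end. C9 is a carbonyl carbon there, bonded to O6, to C3 and to the ring of the methoxyphenyl group. The methoxyphenyl group and the methyl group keep their bonds throughout the drawn change.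

As drawn, from left to right, this step is a four-electron ring opening of a 2H-oxete.

The calculation has to settle four things. How high is the barrier? Does the path run in one stage or in more? Where on the path does the transition state lie? How far has O6-C4 gone at the transition state, and where does it reach the midpoint of its change?

Two conventions come first. Barriers are counted from the minimum at the reactant end of the path; unless something else is named they are given in electronic energy, in the gas phase, at B3LYP-D3(BJ)/def2-SVP. Throughout, the bond orders are of Wiberg's kind, in the IAO basis and the charges are IAO charges.

Take the height. The step has a 22.7 kcal/mol barrier in electronic energy above the minimum at the reactant end of the path at B3LYP-D3(BJ)/def2-SVP in the gas phase. Beside it stands a 25.2 kcal/mol barrier in electronic energy above the minimum at the reactant end of the path at ωB97M-V/def2-TZVP//B3LYP-D3(BJ)/def2-SVP in the gas phase.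

Now the shape of the profile: the path runs in one stage.

Next comes the position of the saddle point. The transition state lies at 51% of the stretch of the path in which the bonds change, and judged by how far the bond changes have come, the transition state is central. What there is to look at on this structure is the ring bond that has to break: at 51% of the stretch of the path in which the bonds change the electronic energy at B3LYP-D3(BJ)/def2-SVP in the gas phase is 22.7 kcal/mol above the minimum at the reactant end of the path, with O6-C4 at 1.96 Å (bond order 0.52).

And the midpoint of the change in that bond? O6-C4 is half changed at 54% of the stretch of the path in which the bonds change.

Beyond the saddle point, the same ring bond is the one to look at again: at 94% of the stretch of the path in which the bonds change the electronic energy at B3LYP-D3(BJ)/def2-SVP in the gas phase is 11.2 kcal/mol above the minimum at the reactant end of the path, with O6-C4 at 2.23 Å (bond order 0.13). The point at 94% of that stretch is not the path's end: its energy stands 38.5 kcal/mol above the minimum at the product end of the path. The step has a reaction energy of -27.3 kcal/mol in electronic energy between the minima at the two ends of the path at B3LYP-D3(BJ)/def2-SVP in the gas phase.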